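I begin with what is drawn. One reactant is `CC(O)(O)N=[C:8]=[O:2]`. Its nitrogen carries a carbon with a methyl group and two hydroxyl groups. On the other side of that nitrogen sits C8, doubly bonded to the nitrogen and doubly bonded to O2. The other reactant is methane, `[CH4:9]`. C9 has nothing on it but hydrogens, and H9 is one of them.

Now the product, `CC(O)(O)/N=[C:8](\[OH:2])[CH3:9]`. I compare the two drawings. C9-C8 forms. O2-H9 forms. C9-H9 breaks. C8-O2 drops to a single bond. The double bond from nitrogen to C8 is drawn on both sides. The four reacting atoms, C9, H9, O2 and C8, make a ring of four at the saddle point. That is the whole bookkeeping.

What would one say from the drawings alone? The forecaster reasoned that methane brings nothing that helps the step. It thought the group on nitrogen was remote from the reacting atoms. The forecaster argued that the breaking bond of methane should cost a great deal with no acid, base or metal at hand. It expected a barrier of the kind that goes with uncatalysed insertions of alkane carbon-hydrogen bonds into polar multiple bonds. On geometry, the forecaster pictured a light hydrogen moving between carbon and an electronegative oxygen. It expected the bond from oxygen to hydrogen to be largely made while the carbon-carbon distance was still long. The forecaster concluded that the oxygen-hydrogen bond would be the more advanced of the two forming bonds.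

I turn to the saddle point itself. The calculation gives 1.88 Å for C9-C8 and 1.34 Å for O2-H9 and 1.34 Å for C9-H9 at the transition state. On the carbon-carbon distance: the forecast of 2.05 Å for C9-C8 came out 0.17 Å too long. On the distance from oxygen to hydrogen: the forecast of 1.35 Å for O2-H9 came out 0.01 Å too long, which counts as a hit.

Distances are one thing. How far has each bond changed? I need a definition here: by bond order is meant the Wiberg bond order in the IAO basis, by charge the IAO charge, at B3LYP-D3(BJ)/def2-SVP on the data set's geometries. On the hydrogen's two bonds the calculation finds that C9-H9 has made 65% of its change in bond order at the transition state, and O2-H9 has made 31% of its change in bond order. I commit to that reading: at the transition state, C9-H9 is further along than O2-H9. For the new carbon-carbon bond, C9-C8 has made 50% of its change in bond order at the transition state. On the two forming bonds: the blind forecast that O2-H9 would be further along than C9-C8 at the transition state has the numbers leaning against it: they put C9-C8 ahead, though not by enough on every measure for a firm call. Where does the saddle point stand between the two sides? The calculation finds that the three forming and breaking bonds have made 49% of their change in bond order on average at the transition state, and the transition state is central.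

What of the fourth bond in the ring? The calculation gives C8-O2 with a bond order of 1.33 at the transition state. And how is charge spread over the methane fragment? It shows a charge of -0.57 e on C9 and a charge of 0.37 e on H9.

Only now the energies. One convention before any of them: unless something else is named, an energy here is an electronic energy at B3LYP-D3/TZVP in the gas phase, and a barrier is counted from the separate reactants, each as the data set optimised it on its own. The RGD1 data set gives the energies, at B3LYP-D3/TZVP; ours, on the set's geometries, are the bond orders and charges, at B3LYP-D3(BJ)/def2-SVP; the set assigned the saddle point to this reaction with a trained classifier, and it reports no path followed from it at a DFT level. How high is the climb? The calculation gives a barrier in electronic energy at B3LYP-D3/TZVP in the gas phase (above the separate reactants, each as the data set optimised it on its own) that comes to 85.1 kcal/mol. On the barrier: the blind forecast of 68.0 kcal/mol for the barrier in electronic energy at B3LYP-D3/TZVP in the gas phase (above the separate reactants, each as the data set optimised it on its own) came out 17.1 kcal/mol too low. How do the two sides compare? The calculation gives a reaction energy of 6.4 kcal/mol in electronic energy at B3LYP-D3/TZVP in the gas phase (between the molecules of the two sides, each as the data set optimised it on its own). For the way back it gives a 78.6 kcal/mol reverse barrier in electronic energy at B3LYP-D3/TZVP in the gas phase (above the product as the data set optimised it on its own).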